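For the step `C[S:2]CCc1ccco1.C[C:4](=[O:5])[O:9][OH:1]>>C[S@:2](CCc1ccco1)=[O:1].C[C:4]([OH:5])=[O:9]`, how high is the barrier, how long are the changing bonds at the transition state, and what does that transition state look like?

The forecaster's first thought was that the sulfur lone pair on S2 would attack O1, that O1-O9 would break and that H1 would move over to O5 in the same event. The forecaster reasoned that the sulfur would be soft and polarizable and a good nucleophile toward a peroxide oxygen. The forecaster reasoned that the saturated chain would keep the furan ring out of conjugation with S2. The forecaster judged that the ring would act only as a mild appendage, and that the methyl group would offer almost no obstruction. The forecaster argued that the acetyl group would make the peroxide a reasonably strong oxidant. The forecaster argued that the proton shift should ease the barrier because the leaving group would depart as a neutral acid. The forecaster inferred one figure for the barrier above the separated molecules from these points. The forecaster pictured the new bond S2-O1 as still long at the saddle point and well stretched beyond a finished sulfur-oxygen bond. The forecaster pictured O1-O9 as only partly elongated. The forecaster reasoned that the proton would lag behind the heavy atoms, so O1-H1 would stay close to its normal length. The forecaster guessed one length for S2-O1 and another for O1-H1. The forecaster concluded that the transition state would be early.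

As drawn, from left to right, this step is an oxidation of a sulfide or thiophene at sulfur by a peracid.

The barrier is computed for the neutral sulfide and the neutral peracid in the gas phase, so it gives no rate, and this step alone does not show how a sulfide compares with its sulfoxide.

Partner A is `C[S:2]CCc1ccco1`, which bears S2, and partner B is `C[C:4](=[O:5])[O:9][OH:1]`, which bears O1, C4, O5, H1 and O9. S2 sits between a methyl group and a two-carbon chain that ends on the furan ring. O1 bears H1 and is joined through O9 to C4, and C4 carries O5 and a methyl group. Two bonds must form, S2-O1 and H1-O5, and two must break, O1-H1 and O1-O9.

The level is B3LYP-D3(BJ)/def2-SVP in the gas phase, the energies are given in electronic energy and a barrier is counted from the separated molecules, unless something else is named. The frontier orbitals come first. The calculation places the HOMO of partner A at -5.8 eV and the LUMO of partner B at -0.4 eV. The reverse pairing has the HOMO of partner B at -7.8 eV and the LUMO of partner A at 0.3 eV. The gap from the HOMO of partner A to the LUMO of partner B, 5.4 eV, is smaller than the gap from the HOMO of partner B to the LUMO of partner A, 8.1 eV.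

The energy of the step is the next question. Starting from the complex, the calculation gives a barrier that comes to 11.4 kcal/mol above the complex of the two partners, in electronic energy at B3LYP-D3(BJ)/def2-SVP in the gas phase. Counted from the complex of the two partners the barrier in electronic energy at B3LYP-D3(BJ)/def2-SVP in the gas phase is 9.5 kcal/mol higher than counted from the separated molecules. The depth of the complex is no sharp number here: in a double-zeta basis close partners borrow each other's basis functions, and that lowers both the complex and the transition state by a few kcal/mol against the separated molecules. For the question as set, the answer is a barrier that comes to 1.9 kcal/mol above the separated molecules, in electronic energy at B3LYP-D3(BJ)/def2-SVP in the gas phase. The blind forecast of 12.0 kcal/mol for the barrier in electronic energy above the separated molecules at B3LYP-D3(BJ)/def2-SVP in the gas phase proved 10.1 kcal/mol too high. Over the whole step there is a reaction energy that comes to -30.9 kcal/mol between the separate, relaxed molecules of the two sides, in electronic energy at B3LYP-D3(BJ)/def2-SVP in the gas phase.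

The saddle point carries a single imaginary frequency of 317i cm-1, and the path has a single stage. The new bond ends up with S2-O1 measuring 1.53 Å at the product end of the path, and the optimised saddle structure has S2-O1 measuring 2.13 Å at the transition state. The forecast of 2.05 Å for S2-O1 proved 0.08 Å too short, which counts as a hit. For the proton on O1, the path opens with O1-H1 measuring 1.00 Å at the reactant end of the path, and the saddle structure has O1-H1 measuring 1.00 Å at the transition state. The forecast of 1.01 Å for O1-H1 proved 0.01 Å too long, which counts as a hit. The peroxide link begins with O1-O9 measuring 1.43 Å at the reactant end of the path and reaches O1-O9 measuring 1.84 Å at the transition state. On the receiving side of the proton, the saddle structure has H1-O5 measuring 1.68 Å, and the path closes with H1-O5 measuring 1.02 Å at the product end of the path.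

How far has each bond come? By bond order is meant the Wiberg bond order in the IAO basis, by charge the IAO charge. The two bonds between heavy atoms stand at a bond order of 0.45 for S2-O1 at the transition state and a bond order of 0.50 for O1-O9. The two bonds to H1 stand at a bond order of 0.72 for O1-H1 and a bond order of 0.13 for H1-O5. Around C4 the calculation has a bond order of 1.33 for O9-C4 and a bond order of 1.58 for C4-O5. Partner A has given up 0.45 e of charge at the transition state, and partner B has taken up 0.45 e of charge at the transition state.

In the imaginary mode, the motion sits on the heavy atoms: S2-O1 makes up 51% of the stretching of the four forming and breaking bonds in the imaginary mode, and O1-O9 makes up 46% of the stretching of the four forming and breaking bonds in the imaginary mode. On the sequence along the path, along the path S2-O1 changes before O1-H1, and along the path H1-O5 and O1-H1 change together. The path has a synchronicity of 0.57 at the transition state. S2-O1 stands at 39% of its change in bond order at the transition state, and O1-O9 stands at 49% of its change in bond order. O1-H1 stands at 6% of its change in bond order, and H1-O5 stands at 14% of its change in bond order. On average the four forming and breaking bonds stand at 27% of their change in bond order. The blind forecast that the transition state would be early holds: the saddle point is early. The def2-SVP basis is too small for the bonds of oxidised sulfur. For steps of this kind the more reliable ωB97M-V/def2-TZVP puts the reaction energy about 13 kcal/mol lower than B3LYP-D3(BJ)/def2-SVP does, which would make it about -44 kcal/mol for this step.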